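I start with the drawing, group by group: `COC(OC)[C:4]([C-:2](C(F)(F)F)[N+:6](C)=[CH2:3])=[O:5]>>COC(OC)[C:4]1=[C:2](C(F)(F)F)[N:6](C)[CH2:3][O:5]1`. On the left, C2 is drawn with a minus sign. It bears the trifluoromethyl group and sits between N6 and C4. N6 is drawn with a plus sign and bears a methyl group, and a double bond joins it to C3, a methylene end with nothing else on it. C4 is a carbonyl carbon: O5 is double-bonded to it, and its remaining neighbour is a carbon bearing two methoxy groups. Walk along the chain from C3 to O5 and you pass N6, C2 and C4, so a ring can close between the two ends.

The step drawn here, read from left to right, is a ring closure of an acyl azomethine ylide to a 4-oxazoline.

The molecule on the right has a five-membered ring and shows no plus or minus sign. C3-O5 is the one new bond in the drawing. C2-C4 rises to a double bond. N6-C3 drops to a single bond, and C4-O5 drops to a single bond. The trifluoromethyl group stays on C2, the methyl group stays on N6, and the carbon with the two methoxy groups stays on C4.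

Now for the ground rules of the path. Bond orders are Wiberg bond orders in the IAO basis. The level is B3LYP-D3(BJ)/def2-SVP in the gas phase, the energies are given in electronic energy and a barrier is counted from the minimum at the reactant end of the path, unless something else is named. Along the path the bonds change in one stage.

Where does the transition state lie? 48% of the stretch of the path in which the bonds change lies before the transition state. The bond to look at around there is C3-O5: 50% of the way along the stretch of the path in which the bonds change, the electronic energy at B3LYP-D3(BJ)/def2-SVP in the gas phase lies 5.2 kcal/mol above the minimum at the reactant end of the path; C3-O5 measures 2.01 Å (bond order 0.39).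

How high is the barrier? The climb comes out as a 5.2 kcal/mol barrier at B3LYP-D3(BJ)/def2-SVP in the gas phase, in electronic energy, above the minimum at the reactant end of the path, with a 2.5 kcal/mol barrier at ωB97M-V/def2-TZVP//B3LYP-D3(BJ)/def2-SVP in the gas phase, in electronic energy, above the minimum at the reactant end of the path right beside it.

How far has the forming bond come at the transition state? Early or late is judged here by the bond order: the forming bond has come 34% of its way at the transition state (early under 40%, late over 60%), which makes it early; the place on the way, in per cent of the stretch, is a second measure.

At which place on the path does C3-O5 reach the middle of its change? C3-O5 is half changed at 62% of the stretch of the path in which the bonds change.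

Then look again at C3-O5: 98% of the way along the stretch of the path in which the bonds change, the electronic energy at B3LYP-D3(BJ)/def2-SVP in the gas phase lies 4.8 kcal/mol below the minimum at the reactant end of the path; C3-O5 measures 1.50 Å (bond order 0.85). At 98% of that stretch the path is not yet at its end: the energy there lies 2.6 kcal/mol above the minimum at the product end of the path. For the step as a whole, the calculation finds a reaction energy of -7.4 kcal/mol at B3LYP-D3(BJ)/def2-SVP in the gas phase, in electronic energy, between the minima at the two ends of the path. This step's reaction energy is better taken from ωB97M-V/def2-TZVP, which on the same geometries gives -14.9 kcal/mol.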